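The forecaster thought this step should run strongly downhill. Before following that thought, I read the drawing for myself. The reactant is `c1cc([C@@H:4]2[CH:2]=[CH:6][CH2:7][N:9]=[N:8]2)ccn1`, a six-membered ring of C4, C2, C6, C7, N9 and N8. C4 carries the pyridine ring. C7 is a methylene. N8 and N9 are joined by a double bond, and so are C2 and C6. The products are the diene `[CH2:7]=[CH:6]/[CH:2]=[CH:4]/c1ccncc1` and dinitrogen, `[N:8]#[N:9]`. Two bonds must break: C4-N8 and C7-N9. C4-C2 and C6-C7 rise to double bonds, and C2-C6 drops to a single bond. N8 and N9 end up sharing a triple bond. That is the bookkeeping, and I commit to it.

Now I return to the forecaster's reasoning. It reasoned that dinitrogen would be exceptionally stable and that the carbon fragment would gain conjugation with the pyridine ring. It expected an early transition state from that, with both breaking bonds stretched only moderately. Then it compared the two bonds. It reasoned that radical or cationic character on C4 would spread into the pyridine ring. It assumed that the methylene at C7 would get no such help. So it expected C4-N8 to be stretched further than C7-N9. The barrier came next. The forecaster argued that the developing nitrogen triple bond would make the cleavage cheaper than an ordinary hydrocarbon cycloreversion. It thought the pyridyl group would lower the barrier slightly further by stabilising the partly dissociated C4. From these two points it fixed a single figure.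

That is the whole forecast, and I set it aside. I turn to the calculation, energies first. Unless something else is named, an energy here is an electronic energy at ωB97M-V/def2-TZVP on geometries from B3LYP-D3(BJ)/def2-SVP in the gas phase, and a barrier is counted from the reactant at its lowest located minimum. Across the whole step, between the two sides, the calculation gives a reaction energy of -40.3 kcal/mol in electronic energy between the separate, relaxed molecules of the two sides at ωB97M-V/def2-TZVP//B3LYP-D3(BJ)/def2-SVP in the gas phase.

How high is the climb? On the geometries optimised at B3LYP-D3(BJ)/def2-SVP, the saddle point's and those of the minima on both sides, the barrier in electronic energy above the reactant at its lowest located minimum in the gas phase comes to 5.9 kcal/mol at B3LYP-D3(BJ)/def2-SVP, 4.1 kcal/mol at B3LYP-D3(BJ)/def2-TZVP, 10.1 kcal/mol at ωB97X-D/6-311+G(d,p), 9.9 kcal/mol at ωB97X-D/def2-TZVP and 10.1 kcal/mol at ωB97M-V/def2-TZVP. The blind forecast of 27.0 kcal/mol for the barrier in electronic energy above the reactant at its lowest located minimum at ωB97M-V/def2-TZVP//B3LYP-D3(BJ)/def2-SVP in the gas phase came out 16.9 kcal/mol too high.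

What does a surrounding medium do to that climb? Going from the gas phase to the SMD (solvation model based on density) continuum model of acetonitrile at B3LYP-D3(BJ)/def2-SVP, in electronic energy, raises the barrier, counted from the reactant at its lowest located minimum, by 1.5 kcal/mol. Going from the gas phase to a conductor-like polarizable continuum model of acetonitrile at B3LYP-D3(BJ)/def2-SVP, in electronic energy, moves the barrier, counted from the reactant at its lowest located minimum, by 0.9 kcal/mol, which counts as about the same. Going from the gas phase to a conductor-like polarizable continuum model of toluene at B3LYP-D3(BJ)/def2-SVP, in electronic energy, moves the barrier, counted from the reactant at its lowest located minimum, by 0.5 kcal/mol, which counts as about the same.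

I move on to the geometry, and I begin with the two bonds that break. The optimised reactant has C4-N8 at 1.51 Å at the reactant end of the path and C7-N9 at 1.51 Å. Now I go to the saddle point, one bond at a time. The carbon with the pyridine ring has C4-N8 at 1.92 Å at the transition state. The forecast of 2.25 Å for C4-N8 came out 0.33 Å too long. The methylene end has C7-N9 at 1.68 Å. The forecast of 2.05 Å for C7-N9 came out 0.37 Å too long.

Lengths alone leave one thing open, so I need bond orders for the next question. Charges are IAO charges and bond orders are Wiberg bond orders in the IAO basis, at B3LYP-D3(BJ)/def2-SVP. The two breaking bonds carry a bond order of 0.54 for C4-N8 at the transition state and a bond order of 0.72 for C7-N9. In the carbon chain I find a bond order of 1.24 for C4-C2, a bond order of 1.19 for C6-C7 and a bond order of 1.64 for C2-C6. The nitrogen pair has a bond order of 2.31 for N9-N8.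

How far along is all this? C4-N8 has made 43% of its change in bond order. Beside it, C7-N9 has made 25% of its change in bond order. The two breaking bonds have made 34% of their change in bond order on average. Along the path the bonds change in one stage. The blind forecast that the transition state would be early holds: the saddle point is early.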